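Student: Which bonds change when ethanol meets this fluorinated aldehyde?

Tutor: Take it from the drawing, one atom at a time: `C[CH2:6][OH:7].C[C@@H](F)[CH:9]=[O:8]>>C[CH:6]=[O:7].C[C@@H](F)[CH2:9][OH:8]`. In ethanol, `C[CH2:6][OH:7]`, the reacting carbon C6 carries a methyl group, the hydroxyl oxygen O7, H6 and one further hydrogen, and O7 carries H7. In the aldehyde, `C[C@@H](F)[CH:9]=[O:8]`, the reacting carbon C9 is double-bonded to O8 and sits next to a stereocentre bearing fluorine, a methyl group and a hydrogen. As drawn, from left to right, this step is an uncatalysed transfer of two hydrogens from an alcohol to a carbonyl group. H6 leaves C6 and passes to C9: H6-C6 breaks and H6-C9 forms. H7 leaves O7 and passes to O8: O7-H7 breaks and H7-O8 forms. C6-O7 rises to a double bond, and C9-O8 drops to a single bond. Ethanol ends as acetaldehyde, `CC=O`, and the aldehyde ends as the fluorinated alcohol `C[C@@H](F)CO`.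

The geometries are those optimised in the gas phase, and a solvent model enters by single-point energies on them; as its zero a barrier has the separated molecules; barriers are told in electronic energy, at B3LYP-D3(BJ)/def2-SVP. For this step the calculation gives a barrier of 16.8 kcal/mol in the gas phase and of 18.8 kcal/mol in a conductor-like polarizable continuum model of acetonitrile; that makes a shift of +2.0 kcal/mol. Across the 249 steps counted in this class, this change of medium moves the barrier by +2.4 kcal/mol in the median; +1.7 kcal/mol to +3.0 kcal/mol covers eight of ten steps; this step belongs to those counted and lies within that span. Where a further step of this class comes in, the barrier in the conductor-like model of acetonitrile is estimated as the one in the gas phase plus 2.4 kcal/mol; the margin on that is 0.7 kcal/mol, the farthest that the span runs from its median; the margin tells how well the one medium's barrier can stand in for the other's, nothing on the continuum model's accuracy. Worked through for this step, 16.8 kcal/mol plus 2.4 kcal/mol equals 19.2 kcal/mol; the barrier computed in the conductor-like model of acetonitrile is 18.8 kcal/mol, a distance of 0.4 kcal/mol, inside the margin; without the 2.4 kcal/mol of the rule the gap is 2.0 kcal/mol. With the geometries unchanged, a better level, ωB97M-V/def2-TZVP, gives this step a gas-phase barrier of 25.5 kcal/mol.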